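In `COC[C:8](C1CCC1)=[O+:3][BH3-:6]>>COC[C@@H:8](C1CCC1)[O:3][BH2:6]` the bond H6-C8 forms. In the same step the bond B6-H6 breaks. As drawn, from left to right, this step is a hydride shift from boron to carbon in the Lewis adduct of a borane and a carbonyl compound. The reactant `[BH3-:6][O+:3]=[C:8](COC)C1CCC1` is a single molecule in which O3 and B6 are joined by a single bond. Boron B6 has four bonds, to O3, to H6 and to two further hydrogens, and carries the formal negative charge. Oxygen O3 is joined to C8 by a double bond, in addition to its bond to B6, and carries the formal positive charge. The two charges cancel, so the adduct is neutral overall. Carbon C8 is the carbonyl carbon and has three neighbours: O3, a cyclobutyl ring of four carbons, and the methylene carbon of a methoxymethyl group. No hydrogen stands on C8 in the reactant. The atoms of the step form a chain: H6 is bound to B6, B6 to O3 and O3 to C8, and the hydrogen passes from one end of this chain to the other. In the same step, C8-O3 drops to a single bond. New in the product `[BH2:6][O:3][C@@H:8](COC)C1CCC1` is the bond H6-C8. Carbon C8 now bears the former H6, O3, the cyclobutyl ring and the methoxymethyl group, four different groups, and is drawn as a stereocentre. Boron B6 now bears O3 and two hydrogens, and the structure carries no formal charges.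

Counted from the reactant at its lowest located minimum: electronic energies, gas phase, geometries from B3LYP-D3(BJ)/def2-SVP throughout. From M06-2X/def2-TZVP to ωB97M-V/def2-TZVP this step's barrier goes from 14.6 kcal/mol to 14.7 kcal/mol: by +0.1 kcal/mol. For that change the class's median is +0.1 kcal/mol over 30 steps computed alike; eight of ten lie between -0.2 kcal/mol and +0.5 kcal/mol; this step lies inside that span. The class's median move, +0.1 kcal/mol, is small: what counts on a next step of this class computed alike is the allowance: the barrier at M06-2X/def2-TZVP with the median added came within 0.4 kcal/mol of the barrier at ωB97M-V/def2-TZVP in eight of ten or more of these steps. Held against this step: the sum, 14.7 kcal/mol, lies 0.0 kcal/mol from the barrier at ωB97M-V/def2-TZVP, 14.7 kcal/mol: inside the allowance.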